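In `C[Si](C)(C)C[C@H:3]1[CH:5]=[CH:8][C:1]1=O` the trimethylsilylmethyl group sits on C3, and C3 is bonded to the carbonyl carbon C1. The other two ring atoms, C5 and C8, carry the ring double bond, with C5 joined to C3 and C8 joined to C1. The ring has four atoms. The silicon stands one methylene group away from C3 and bears three methyl groups. The drawn product is the open chain `C[Si](C)(C)C/[CH:3]=[CH:5]/[CH:8]=[C:1]=O`, with the same silyl group at one end and the oxygen at the other.

As drawn, from left to right, this step is an electrocyclic ring opening of a cyclobutenone to a vinylketene.

Comparing the two drawings, C1-C3 breaks. C5-C3 rises to a double bond. C1-C8 rises to a double bond, which leaves C1 with one double bond to C8 and one to oxygen. C8-C5 drops to a single bond.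

A synthetic chemist handed one barrier for this step has to ask which barrier it is. How high is the climb from the ring to the saddle point? How far does that height move from one kind of energy to the next? And where does the open chain end up against the ring?

The setting, unless another is named: electronic energy, ωB97M-V/def2-TZVP//B3LYP-D3(BJ)/def2-SVP, the gas phase; a barrier is measured from the reactant at its lowest located minimum. Starting from the plain electronic energy, the calculation finds a 26.1 kcal/mol barrier in electronic energy above the reactant at its lowest located minimum at ωB97M-V/def2-TZVP//B3LYP-D3(BJ)/def2-SVP in the gas phase. Zero-point energy is the next correction, and with it the step has a 24.3 kcal/mol barrier in electronic energy with zero-point energy above the reactant at its lowest located minimum at ωB97M-V/def2-TZVP//B3LYP-D3(BJ)/def2-SVP in the gas phase.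

The enthalpy of activation is the heat content of the saddle point minus that of the reactant, with the vibrational and thermal motion of the molecule counted in. For this ring the enthalpy entry is a 24.4 kcal/mol barrier in enthalpy above the reactant at its lowest located minimum at ωB97M-V/def2-TZVP//B3LYP-D3(BJ)/def2-SVP in the gas phase.

Free energy comes next, and the step shows a 24.0 kcal/mol barrier in free energy (harmonic, 1 atm) above the reactant at its lowest located minimum at ωB97M-V/def2-TZVP//B3LYP-D3(BJ)/def2-SVP in the gas phase. Handling the low modes differently brings a 24.1 kcal/mol barrier in free energy (low modes after Grimme, 1 atm) above the reactant at its lowest located minimum at ωB97M-V/def2-TZVP//B3LYP-D3(BJ)/def2-SVP in the gas phase. The standard state is the remaining choice. With the harmonic treatment it gives a 24.0 kcal/mol barrier in free energy (harmonic, 1 M) above the reactant at its lowest located minimum at ωB97M-V/def2-TZVP//B3LYP-D3(BJ)/def2-SVP in the gas phase. With the low-mode treatment it gives a 24.1 kcal/mol barrier in free energy (low modes after Grimme, 1 M) above the reactant at its lowest located minimum at ωB97M-V/def2-TZVP//B3LYP-D3(BJ)/def2-SVP in the gas phase.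

The step has a reaction energy of -4.5 kcal/mol in electronic energy between the minima at the two ends of the path at B3LYP-D3(BJ)/def2-SVP in the gas phase. The step shows a reaction energy of -2.5 kcal/mol in electronic energy between the minima at the two ends of the path at ωB97M-V/def2-TZVP//B3LYP-D3(BJ)/def2-SVP in the gas phase.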